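I begin with the drawing and read it atom by atom: `[CH:8]#[N+:2][S-:3].CS[CH:4]=[CH2:5]>>CS[C@@H:4]1[S:3][N:2]=[CH:8][CH2:5]1`. C8 carries a hydrogen. N2 stands between C8 and S3, with a positive formal charge on N2 and a negative one on S3. On the alkene, C4 carries the methylthio group and C5 is a methylene end. I commit to the bonds next. C8-C5 forms, S3-C4 forms, C8-N2 drops to a double bond, and C5-C4 drops to a single bond. The product is a five-membered ring.

Now the one change. The second reaction starts from `[S-:3][N+:2]#[C:8]c1ccccc1`, with the same alkene as partner. The phenyl group replaces the hydrogen on C8. So the change sits directly on an atom that gains a bond. I call the two reactions the hydrogen member and the phenyl member.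

What did the structures alone suggest? The forecaster reasoned that a phenyl group on C8 would conjugate with the carbon-nitrogen triple bond and would stabilize the linear starting molecule. It expected part of that stabilization to be lost as C8 bends toward the transition state. The forecaster concluded that the phenyl member would need more energy to distort. It expected the hydrogen member to have the lower barrier. The forecaster reasoned that the ring's distance from the sulfur end would keep the gap in check.

The setting, unless another is named: electronic energy, ωB97M-V/def2-TZVP//B3LYP-D3(BJ)/def2-SVP, the gas phase, with a barrier measured from the separated molecules. On the ordering of the two members, the blind forecast that the hydrogen member would have the lower barrier holds: the barrier in electronic energy above the separated molecules at ωB97M-V/def2-TZVP//B3LYP-D3(BJ)/def2-SVP in the gas phase for the hydrogen member, 6.5 kcal/mol, is lower than that for the phenyl member, 7.6 kcal/mol. Going from hydrogen to phenyl on C8, the barrier in electronic energy above the separated molecules at ωB97M-V/def2-TZVP//B3LYP-D3(BJ)/def2-SVP in the gas phase of the phenyl member lies 1.1 kcal/mol above that of the hydrogen member. The blind forecast of 2.5 kcal/mol for the gap by which the hydrogen member would lie below the other, both barriers taken in electronic energy above the separated molecules at ωB97M-V/def2-TZVP//B3LYP-D3(BJ)/def2-SVP in the gas phase, came out 1.4 kcal/mol too large, which counts as a hit. For the level that produced the geometries, the barrier in electronic energy above the separated molecules at B3LYP-D3(BJ)/def2-SVP in the gas phase for the phenyl member, 1.6 kcal/mol, is higher than that for the hydrogen member, 0.3 kcal/mol.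

I turn to the transition states now, one bond at a time. The group stands on C8. The bond to ask about next is C8-C5. By bond order is meant the Wiberg bond order in the IAO basis, at B3LYP-D3(BJ)/def2-SVP. The optimised saddle point of the parent has lengths of 2.18 Å for C8-C5 and 3.16 Å for S3-C4 at the transition state of the hydrogen member. Its counterpart has lengths of 2.20 Å for C8-C5 and 2.98 Å for S3-C4 at the transition state of the phenyl member. The two members are about the same in the C8-C5 distance, the share of its change in bond order that C8-C5 has made and the share of its change in bond order that S3-C4 has made, all at the transition state. The transition state is early in both members.

I move to the other new bond. S3-C4 joins the sulfur end to the carbon with the methylthio group. In the calculation, S3-C4 at the transition state of the hydrogen member, 3.16 Å, is longer than that bond at the transition state of the phenyl member, 2.98 Å.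

I also want to know where the step ends. For the two five-membered rings, the reaction energy in electronic energy between the separate, relaxed molecules of the two sides at ωB97M-V/def2-TZVP//B3LYP-D3(BJ)/def2-SVP in the gas phase for the phenyl member, -53.2 kcal/mol, is higher than that for the hydrogen member, -54.5 kcal/mol.

Which distance at the transition state goes with the lower barrier here?

In this pair the lower barrier in electronic energy above the separated molecules at ωB97M-V/def2-TZVP//B3LYP-D3(BJ)/def2-SVP in the gas phase goes with the longer S3-C4 distance at the transition state.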